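`C#[C:8][O:4]C.C[C:2](N)=[O:7]`

Bonds that change in this step: O4-C2 forms, C8-O7 forms, O4-C8 breaks. On top of that, C2-O7 is drawn double in the amide and drops to a single bond in the product. Writing this down so I can rebuild the whole step from the structures when I come back to it.

The partners are `C#[C:8][O:4]C` and `C[C:2](N)=[O:7]`. In the alkynyl ether, O4 carries a methyl group on one side and the alkyne carbon C8 on the other. In the amide, C2 carries a methyl group, an amino group and the carbonyl oxygen O7. The product is `C#[C:8][O:7][C@@:2](C)(N)[O:4]C`. Reading it against the reactants: the methoxy oxygen O4 has moved from C8 onto C2, and the former carbonyl oxygen O7 now holds the ethynyl group through C8. C2 ends up with four single bonds, to its methyl group, to nitrogen, to O4 and to O7, and it is a stereocentre as drawn. The terminal alkyne unit is drawn the same on both sides of the arrow.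

The reacting atoms are C2, O7, C8 and O4, and at the transition state they form a ring of four atoms. Going round it: C2-O7 is already there, C8-O7 is new, O4-C8 is the one given up, O4-C2 is new and closes the ring.

Questions for the walk along the path. Where do the atoms stand at the reactant end of the stretch, and what is the energy there? Where does the transition state lie? How high is it? Do the two new bonds change together or one after the other? Does the path have one stage or several?

Two conventions to fix. First, bond orders are Wiberg bond orders in the IAO basis. Second, energies are given in electronic energy at B3LYP-D3(BJ)/def2-SVP in the gas phase, unless something else is named, and a barrier is counted from the complex of the two partners.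

Start at the reactant end and look at the two oxygen-carbon contacts that are to become bonds, and at the ether bond on C8: at 1% of the stretch of the path in which the bonds change the electronic energy at B3LYP-D3(BJ)/def2-SVP in the gas phase is 22.6 kcal/mol above the complex of the two partners, with O4-C2 at 2.29 Å (bond order 0.03), C8-O7 at 2.10 Å (0.09), O4-C8 at 1.31 Å (1.10).

Next thing to look for is the top. In the calculation, the transition state lies at 52% of the stretch of the path in which the bonds change, and judged by how far the bond changes have come, the transition state is central. Here the four-atom ring is the thing to inspect, all three distances side by side: at 52% of the stretch of the path in which the bonds change the electronic energy at B3LYP-D3(BJ)/def2-SVP in the gas phase is 57.8 kcal/mol above the complex of the two partners, with O4-C2 at 1.77 Å (bond order 0.46), C8-O7 at 1.46 Å (0.80), O4-C8 at 1.54 Å (0.69). As for the height, the saddle point stands for a barrier of 57.8 kcal/mol in electronic energy above the complex of the two partners at B3LYP-D3(BJ)/def2-SVP in the gas phase. Single points on the same geometries yield a barrier of 57.5 kcal/mol in electronic energy above the complex of the two partners at ωB97M-V/def2-TZVP//B3LYP-D3(BJ)/def2-SVP in the gas phase.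

Now the sequence of the two new bonds. Along the path O4-C2 lags behind C8-O7. The markers for this are that C8-O7 is half changed at 36% of the stretch of the path in which the bonds change and that O4-C2 is half changed at 54% of that stretch. For the ether bond the marker is that O4-C8 is half changed at 59% of that stretch. On the number of stages, the path runs in one stage.

Finally the product end. What to check there is O4 sitting on C2, O7 sitting on C8, and the distance between O4 and its old partner C8: at 100% of the stretch of the path in which the bonds change the electronic energy at B3LYP-D3(BJ)/def2-SVP in the gas phase is 24.3 kcal/mol above the complex of the two partners, with O4-C2 at 1.44 Å (bond order 0.90), C8-O7 at 1.32 Å (1.12), O4-C8 at 2.14 Å (0.06).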